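Let us begin with what the forecaster had in front of it: the structures, the bonds that change and the question, with no number of the calculation at all. We put the step on the board: `c1cc(C(=O)[C:3](=[CH2:7])[C@H](c2ccc(cc2)[N+](=O)[O-])OC(=O)C)ccc1OC.[CH2:2][N:9](C)C>>C(O[C@@H](c1ccc([N+](=O)[O-])cc1)[C:3]([CH2:7][CH2:2][N:9](C)C)C(c1ccc(OC)cc1)=O)(C)=O`. The step is an attack of a carbon radical at the methylene carbon of an alkene that bears a carbonyl group.

We read the drawing together. C2 is the methylene carbon of the dimethylaminomethyl radical, bonded to N9, and N9 bears two methyl groups. C7 is the terminal methylene of the substrate, double-bonded to C3. C3 bears the ketone carbonyl and a carbon with an acetoxy group and a nitro-substituted ring. In the product C7-C2 forms, C7-C3 drops to a single bond, and the unpaired electron sits on C3.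

Now we follow the forecaster's thinking. The forecaster reasoned that the nitrogen lone pair would make C2 a strongly donating radical. It reasoned that the ketone and the nitro-bearing side would give the alkene a low-lying acceptor orbital. Polar charge transfer from the amine fragment should stabilise the transition state. The forecaster thought the radical on C3 would be strongly stabilised by the carbonyl next to it. It argued that a clearly exothermic step should have an early transition state. The forming bond C7-C2 should stay long there, with little pyramidalisation at C7.

For the free energy, the forecaster assumed the bimolecular entropy penalty would mostly fall away. It expected the tightening of soft motions at the transition state to add to the barrier. It also thought the partners might have to give up favourable contacts to reach the attack geometry.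

Now we turn to the calculation. The source of both geometries and energies is a neural network potential named OrbMol v2. The measure is gas-phase free energy (Grimme's treatment of low modes, 1 atm and 298 K), from the partners' complex.

For this addition we have a barrier that comes to 5.7 kcal/mol. The blind forecast of 5.0 kcal/mol for the barrier turned out 0.7 kcal/mol too low. On the energy side there remains a reaction energy of -15.5 kcal/mol from start to end of the path. The barrier is counted from a single conformer and arrangement of the partners, and a lower one is not ruled out.

Next we set the geometries side by side. The alkene bond shows C7-C3 at 1.33 Å at the start of the path, C7-C3 at 1.36 Å in the transition state and C7-C3 at 1.50 Å at the path's end. Beside it we write the bond to nitrogen, with N9-C2 at 1.37 Å at the path's reactant end, N9-C2 at 1.35 Å at the transition state and N9-C2 at 1.46 Å in the path's last minimum. The new bond shows C7-C2 of length 1.54 Å in the path's last minimum and C7-C2 at 2.39 Å in the transition structure. The guess of 2.40 Å for C7-C2 came out 0.01 Å too long. The potential imitates ωB97M-V in def2-TZVPD.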